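`CCCC(=O)[N:4]=[S@:8](C)[CH2:9][CH:5]=[CH2:3]`

Start with the groups at the reacting atoms. On the left, nitrogen N4 carries a butanoyl group through its carbonyl carbon and is drawn double-bonded to sulfur S8. S8 also carries a methyl group and an allyl group, attached at the methylene carbon C9; the allyl chain runs from C9 through C5 to the alkene end C3. The reaction as drawn is `CCCC(=O)[N:4]=[S@:8](C)[CH2:9][CH:5]=[CH2:3]>>CCCC(=O)[N:4]([CH2:3][CH:5]=[CH2:9])[S:8]C`. The step drawn here, read from left to right, is a [2,3] rearrangement of an allyl sulfilimine to an N-allyl sulfenamide.

One neutral molecule stands on each side, and the product, a sulfenamide, is an isomer of the starting sulfilimine. The new bond on the product side is C3-N4, which joins nitrogen to the carbon that is the methylene end of the alkene on the left. C9-S8 breaks, and with it the allyl chain loses its link to sulfur. Inside the chain, C3-C5 drops to a single bond and C5-C9 rises to a double bond, and C9 becomes the alkene end on the right. The nitrogen-sulfur link, drawn double on the left, is drawn single on the right. Sulfur is drawn as a stereocentre in the reactant; in the product, that marking is gone.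

The two reaction energies told here are taken between the reactant and the product, each at its lowest located minimum, as the product side's energy less the reactant side's; in this class one molecule becomes another; geometries, harmonic frequencies and energies are all computed at B3LYP-D3(BJ)/def2-SVP in the gas phase. This step has an electronic reaction energy of -27.1 kcal/mol; with zero-point energy it stands at -26.3 kcal/mol: a correction of +0.8 kcal/mol. The correction is a change in zero-point energy, the energy that every vibration keeps even at absolute zero: no molecule is gained or lost here, so the correction reflects stiffer or softer vibrations, not more or fewer of them. Class aside, over 17,607 computed steps in which one molecule becomes another, none larger than 26 non-hydrogen atoms, the median of the corrections is 0.0 kcal/mol and four in five fall between -0.9 kcal/mol and +1.9 kcal/mol; a step of an unknown class can go by the rule by the count of molecules: its electronic reaction energy alone, with a margin of 1.9 kcal/mol. +1.1 kcal/mol is the median correction of 70 counted steps of this one class; four in five of them lie from +0.6 kcal/mol to +1.3 kcal/mol; this step's own correction lies inside that range. The reaction energy with zero-point energy of a further step of this class is estimated as its electronic reaction energy plus 1.1 kcal/mol, the margin being 0.5 kcal/mol (how far that range reaches from its median: at least four in five of the counted steps stay within that margin); a margin here is on the correction alone, not on the reaction energy's own accuracy. Worked on this step, the rule by the count of molecules keeps -27.1 kcal/mol; the calculation has -26.3 kcal/mol; the two lie 0.8 kcal/mol apart, inside the count's margin of 1.9 kcal/mol. The class's rule, worked likewise: -27.1 kcal/mol plus 1.1 kcal/mol gives -26.0 kcal/mol, and that lies 0.3 kcal/mol from the computed -26.3 kcal/mol, inside the class's margin of 0.5 kcal/mol; of the two the class's rule lands nearer. The def2-SVP basis is too small for the bonds of oxidised sulfur. B3LYP-D3(BJ)/def2-SVP puts this step's electronic reaction energy too low: on the same geometries ωB97M-V/def2-TZVP gives -19.6 kcal/mol.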